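How far along its path does the saddle point of the step `COC(=O)O[C:2]1=[C:3](C(=O)OC)[C@@H:6]2O[C@H:5]1[CH:8]=[CH:1]2>>COC(=O)O[C:2]#[C:3]C(=O)OC.o1[cH:6][cH:1][cH:8][cH:5]1` lie, and where does that stand among the steps of its class?

C2 and C3, the two carbons of the substituted double bond in the reactant `COC(=O)O[C:2]1=[C:3](C(=O)OC)[C@H:6]2[CH:1]=[CH:8][C@@H:5]1O2`, carry the groups of this step. C2 bears the methyl carbonate group, joined through one of its single-bonded oxygen atoms, and C3 bears the methyl ester group, joined through its carbonyl carbon. C5 and C6 are the two bridgehead carbons, next to those groups: C5 is joined to C2, and C6 is joined to C3. Each bridgehead carbon carries one hydrogen atom and the bridging oxygen atom. C1 and C8 are the two carbons of the other double bond; each carries one hydrogen atom, C1 is joined to C6, and C8 is joined to C5.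

The step drawn here, read from left to right, is a retro-Diels-Alder loss of an alkyne from a 7-oxanorbornadiene to a furan.

The reactant is a bicycle: a ring of six carbons spanned by one oxygen atom. Read from left to right, two bonds break, C6-C3 and C5-C2. Each joins a bridgehead carbon to a carbon of the substituted double bond, so C6-C3 ends at the carbon with the ester group and C5-C2 ends at the carbon with the carbonate group. The remaining changes lie between atoms that are already bonded to each other. C2-C3 rises to a triple bond. C6-C1 rises to a double bond. C8-C5 rises to a double bond. C1-C8 drops to a single bond. The bridging oxygen atom stays bonded to C5 and C6 in the same step.

Two molecules leave the reactant. The alkyne `COC(=O)[C:3]#[C:2]OC(=O)OC` keeps both groups, one at each end of its triple bond: the methyl ester group on C3 and the methyl carbonate group on C2. The furan `[cH:8]1[cH:1][cH:6]o[cH:5]1` is a ring of five atoms with one oxygen. Its carbons, in ring order, are C6, C1, C8 and C5, and each still carries its one hydrogen atom.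

At B3LYP-D3(BJ)/def2-SVP in the gas phase: electronic energies, counted from the minimum at the reactant end of the path; a bond's progress is the share made of its change in Wiberg bond order between the path's two ends.

42.8 kcal/mol up to the saddle point, +19.1 kcal/mol from end to end of the path.

The saddle point in numbers: C6-C3 2.55 Å (bond order 0.21) and C5-C2 1.93 Å (bond order 0.47).

On the mean the two breaking bonds have come 65% of their way at the saddle point; the 90 steps of its class computed alike show a median of 60%, eight of ten between 59% and 62%: this step lies over the upper end of that span.

Halved at the median of their reaction energies, +11.2 kcal/mol, these steps show a median of 60% at the saddle points of the less uphill half and of 61% in the other half: within a point of each other: in this class the two halves do not part; this step is of the more uphill half.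

Three classes computed alike, in the order of their median reaction energies, each with that median and with the median of how far the bonds have come at its saddle points: 149 steps of the kind a 1,3-dipolar cycloaddition of a nitrile imine to an alkyne: -107.9 kcal/mol, 15%; 142 steps of the kind a loss of carbon dioxide from a beta-lactone ([2+2] cycloreversion to an alkene): -14.7 kcal/mol, 59%; this step's own class, 90 steps: +11.2 kcal/mol, 60%.

A next step of this step's class has 2 points to allow for around the class's median: eight of ten or more of its steps keep within that.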